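I start with what is drawn. Here is the step: `O=[N+]([O-])c1ccc([N:3]2[C:7](=O)[CH2:4][CH2:5]2)cc1>>O=[N+]([O-])c1ccc([N:3]=[C:7]=O)cc1.[CH2:4]=[CH2:5]`. I read the left side atom by atom. N3 carries an aryl ring, and that ring holds a nitro group para to N3. The nitro group stands outside the reacting part and carries the formal charges, a plus on its nitrogen and a minus on one oxygen. N3 has three carbon neighbours: the aryl carbon, C7 and C5. C7 is a carbonyl carbon, with its doubly bonded oxygen, and it is bonded to N3 and to C4. C4 and C5 are methylene groups, joined to each other. The ring in the reactant has four atoms.

Now the right side. Two molecules stand there. One keeps the aryl ring and the nitro group, with N3 doubly bonded to C7 and C7 doubly bonded to its oxygen. The other holds only C4 and C5 with their hydrogens, joined by a double bond.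

So I can list the changes. Two bonds break: C4-C7 and C5-N3. C4-C5 rises to a double bond. N3-C7 rises to a double bond. As drawn, from left to right, this step is a [2+2] cycloreversion of a beta-lactam to an alkene and an isocyanate.

That leaves three open questions, and I write them down. How high is the barrier? Where does the transition state lie? Do C4-C7 and C5-N3 change together, or one after the other?

To follow the two bonds I need a measure. By bond order is meant the Wiberg bond order in the IAO basis, by charge the IAO charge. For the energies, barriers are counted from the minimum at the reactant end of the path; unless something else is named they are given in electronic energy, in the gas phase, at B3LYP-D3(BJ)/def2-SVP.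

I walk the path from the reactant end. My eyes go to the two ring bonds that must break. At 49% of the stretch of the path in which the bonds change the electronic energy at B3LYP-D3(BJ)/def2-SVP in the gas phase is 52.0 kcal/mol above the minimum at the reactant end of the path, with C4-C7 at 1.69 Å (bond order 0.74), C5-N3 at 2.18 Å (0.49).

Next I compare those two bonds along the whole stretch. In what order do they go? Along the path C4-C7 lags behind C5-N3. C5-N3 reaches half of its change at 49% of the stretch of the path in which the bonds change, and C4-C7 reaches half of its change at 66% of that stretch. Does anything stop on the way, an intermediate between the two ends? The path runs in one stage.

Now the top of the climb. I want its place on the path. The transition state lies at 67% of the stretch of the path in which the bonds change. Judged by how far the bond changes have come, the transition state is late. Which ring bond has come further at that point? At the transition state, C5-N3 is further along than C4-C7.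

And its height? In the calculation the step has a 57.8 kcal/mol barrier in electronic energy above the minimum at the reactant end of the path at B3LYP-D3(BJ)/def2-SVP in the gas phase. Beside that stands a 60.1 kcal/mol barrier in electronic energy above the minimum at the reactant end of the path at ωB97M-V/def2-TZVP//B3LYP-D3(BJ)/def2-SVP in the gas phase.

I go on beyond the top. I want to see what remains of C4-C7 and C5-N3. At 97% of the stretch of the path in which the bonds change the electronic energy at B3LYP-D3(BJ)/def2-SVP in the gas phase is 45.9 kcal/mol above the minimum at the reactant end of the path, with C4-C7 at 2.28 Å (bond order 0.10), C5-N3 at 2.45 Å (0.02).

The point at 97% of that stretch is not the path's end: its energy stands 27.8 kcal/mol above the minimum at the product end of the path. The calculation gives an 18.1 kcal/mol reaction energy in electronic energy between the minima at the two ends of the path at B3LYP-D3(BJ)/def2-SVP in the gas phase.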